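Bonds to sort out in `COC(=O)C[C:8]#[C:3][CH2:4][O:7][S:2]c1ccccc1>>COC(=O)C[C:8](=[C:3]=[CH2:4])[S@:2](c1ccccc1)=[O:7]`: C8-S2 has to be made and C4-O7 has to be broken. The step drawn here, read from left to right, is a [2,3]-sigmatropic rearrangement of a propargylic sulfenate to an allenyl sulfoxide.

On the left stands the sulfenate, an open chain. The carbonyl carbon of a methyl ester carries a methylene group, and that methylene group is attached to C8. C8 is triply bonded to C3, C3 is singly bonded to the methylene carbon C4, C4 carries O7, and O7 is singly bonded to S2. S2 has two neighbours on this side: O7 and a carbon of the phenyl ring.

On the right stands the allenyl sulfoxide, also an open chain. C3 is the central carbon of the allene, and C4 is its terminal methylene end, with two hydrogens. C8 is the substituted end: it has no hydrogen and carries the methylene group of the ester arm as well as S2. S2 has three neighbours on this side, C8, O7 and the phenyl ring, and the product is drawn with a defined configuration at sulfur.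

The new bond is C8-S2, and C4-O7 is lost, which leaves O7 attached to sulfur alone. C3-C4 rises to a double bond, and O7-S2 rises to a double bond. C8-C3, triple on the left, is double on the right. At the transition state, C8, C3, C4, O7 and S2 form a ring of five atoms.

Only the level of the energy changes: the geometries are those of B3LYP-D3(BJ)/def2-SVP; the energies are electronic, in the gas phase; a reaction energy is the difference between the reactant and the product, each at its lowest located minimum. This step's reaction energy is 4.9 kcal/mol at B3LYP-D3(BJ)/def2-SVP and -6.5 kcal/mol at B3LYP-D3(BJ)/def2-TZVP; that is a shift of -11.4 kcal/mol; the two levels give the reaction energy opposite signs. Within the class, over 89 counted steps, the median shift is -11.8 kcal/mol, with eight of ten between -12.8 kcal/mol and -11.3 kcal/mol; among those counted, this step lies inside that span. For a further step of this class, take 11.8 kcal/mol off its reaction energy at B3LYP-D3(BJ)/def2-SVP to estimate the one at B3LYP-D3(BJ)/def2-TZVP, usually to within 1.0 kcal/mol, that span's farthest reach from its median; it is the shift's spread that the margin measures: how near either level comes to the true value is another matter. Applied to this step, the rule turns 4.9 kcal/mol into -6.9 kcal/mol (less 11.8 kcal/mol), where B3LYP-D3(BJ)/def2-TZVP gives -6.5 kcal/mol, 0.4 kcal/mol away, inside the margin.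

How often such an estimate holds was counted on some computed cases of the class; for further cases it may hold less often.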